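`COc1ccccc1[S:4]C.C[C:8](=[O:3])[O:6][OH:7]`

Notes on the oxygen transfer to sulfur. S4 carries a methyl group and a benzene ring, and the ring has a methoxy group on the carbon next to the one bonded to S4. O7 belongs to the other molecule: it is bonded to H7 and to O6, and O6 is bonded to C8, which carries a methyl group and the doubly bonded O3. The whole change as drawn is `COc1ccccc1[S:4]C.C[C:8](=[O:3])[O:6][OH:7]>>COc1ccccc1[S@:4](C)=[O:7].C[C:8]([OH:3])=[O:6]`. S4-O7 forms and H7-O3 forms, while O7-H7 and O7-O6 break. O6-C8 rises to a double bond and C8-O3 drops to a single bond.

How high is the barrier of this step? In which kind of energy is it quoted, and from where is it counted? How far apart do the numbers for this one saddle point lie?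

One definition for later: the free energy of activation is the difference in free energy between the saddle point and the state it is counted from.

Convention for these notes: what follows is electronic energy at ωB97M-V/def2-TZVP on geometries from B3LYP-D3(BJ)/def2-SVP in the gas phase wherever nothing else is named, with each barrier counted from the separated molecules. On that footing the step has a barrier of 13.9 kcal/mol in electronic energy above the separated molecules at ωB97M-V/def2-TZVP//B3LYP-D3(BJ)/def2-SVP in the gas phase. Next on the ladder of energies comes a barrier of 13.7 kcal/mol in electronic energy with zero-point energy above the separated molecules at ωB97M-V/def2-TZVP//B3LYP-D3(BJ)/def2-SVP in the gas phase. One rung on stands a barrier of 13.8 kcal/mol in enthalpy above the separated molecules at ωB97M-V/def2-TZVP//B3LYP-D3(BJ)/def2-SVP in the gas phase.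

For this step the calculation reaches a barrier of 25.2 kcal/mol in free energy (harmonic, 1 atm) above the separated molecules at ωB97M-V/def2-TZVP//B3LYP-D3(BJ)/def2-SVP in the gas phase. Treating the low modes differently gives a barrier of 26.6 kcal/mol in free energy (low modes after Grimme, 1 atm) above the separated molecules at ωB97M-V/def2-TZVP//B3LYP-D3(BJ)/def2-SVP in the gas phase. Changing the standard state leaves a barrier of 23.3 kcal/mol in free energy (harmonic, 1 M) above the separated molecules at ωB97M-V/def2-TZVP//B3LYP-D3(BJ)/def2-SVP in the gas phase and a barrier of 24.7 kcal/mol in free energy (low modes after Grimme, 1 M) above the separated molecules at ωB97M-V/def2-TZVP//B3LYP-D3(BJ)/def2-SVP in the gas phase.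

All of these start from the two molecules apart. Now the other zero: counted from the reactant end of the path, the step has a barrier of 21.8 kcal/mol in electronic energy above the complex of the two partners at ωB97M-V/def2-TZVP//B3LYP-D3(BJ)/def2-SVP in the gas phase. Its free-energy counterpart is a barrier of 20.4 kcal/mol in free energy (harmonic, 1 atm) above the complex of the two partners at ωB97M-V/def2-TZVP//B3LYP-D3(BJ)/def2-SVP in the gas phase. How far apart do the two zeros lie? Counted from the complex of the two partners the barrier in electronic energy at B3LYP-D3(BJ)/def2-SVP in the gas phase is 13.0 kcal/mol higher than counted from the separated molecules. Keep basis-set superposition in mind: with a double-zeta basis, partners that sit close use each other's basis functions, so the complex and the saddle point both come out a few kcal/mol too low relative to the separated molecules.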